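`C=[C:4]([NH2:8])[CH2:5][C:3]#N`

Read the reactant `N#C[CH2:5][C:4](=[CH2:7])[NH2:8]` as drawn. C4 is an alkene carbon that bears three things: the terminal methylene C7 through the double bond, the amino nitrogen N8, and the saturated carbon C5. C5 in turn holds the cyano group, whose carbon is C3 in the labelling of the other channel, `C=[C:4]([NH2:8])[CH2:5][C:3]#N`. All the reacting atoms except C3 sit on C4 or one bond away from it.

From this one molecule two channels branch. In channel 1, `N#C[CH2:5][C:4](=[CH2:7])[NH2:8]>>N#C[CH2:5][CH2:7][C-:4]=[NH2+:8]`, the cyanomethyl carbon changes its partner: C5-C4 breaks and C5-C7 forms, and the reacting atoms C4, C5 and C7 make a ring of three atoms at the transition state. The product `N#C[CH2:5][CH2:7][C-:4]=[NH2+:8]` is one molecule, drawn with a negative formal charge on C4 and a positive one on N8. In channel 2, `C=[C:4]([NH2:8])[CH2:5][C:3]#N>>C=[C:4]=[CH2:5].N#[C:3][NH2:8]`, N8-C3 forms while C5-C3 breaks and C4-N8 breaks, with a ring of four atoms at the transition state. The molecule falls into two products, `C=C=C` and `N#CN`.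

What would one expect from the structures alone? The forecaster reasoned that channel 1 trades a whole carbon-carbon double bond for mere donation from the nitrogen lone pair to a divalent carbon. It thought that the product should therefore sit high, and that the transition state would carry much of that price. The forecaster argued that the cyano group would make C5 a poorer bridging carbon. For channel 2 the forecaster pictured the nitrogen lone pair attacking the nitrile carbon, and it reasoned that the electrons left on C5 would fold back toward C4. It judged that these products should be the gentler climb. The forecaster expected that channel 2 would have the lower barrier, by a clear margin.

Before any energy, the convention: what follows is electronic energy at B3LYP-D3/TZVP in the gas phase wherever nothing else is named, with each barrier counted from the reactant as the data set optimised it on its own. The energies are the RGD1 data set's own, at B3LYP-D3/TZVP; the set assigned each saddle point to its reaction with a trained classifier and reports no path followed from any of them at a DFT level; bond orders and charges are ours, at B3LYP-D3(BJ)/def2-SVP on the data set's geometries. On the ranking of the two barriers, the blind forecast that channel 2 would have the lower barrier does not hold: the barrier in electronic energy at B3LYP-D3/TZVP in the gas phase (above the reactant as the data set optimised it on its own) on channel 2, 91.7 kcal/mol, is higher than that on channel 1, 79.2 kcal/mol. The blind forecast of 12.0 kcal/mol for the gap by which channel 2 would lie below the other, both barriers taken in electronic energy at B3LYP-D3/TZVP in the gas phase (above the reactant as the data set optimised it on its own), came out 24.5 kcal/mol too large.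

Now the saddle points themselves, and one more definition: by bond order is meant the Wiberg bond order in the IAO basis, by charge the IAO charge, at B3LYP-D3(BJ)/def2-SVP on the data set's geometries. In the three-atom ring, C5-C7 has made 46% of its change in bond order at the transition state of channel 1, and C5-C4 has made 61% of its change in bond order. The three ring carbons there carry -0.09 e on C4, -0.28 e on C5 and -0.22 e on C7.

In the four-atom ring the shares are spread differently: N8-C3 has made 73% of its change in bond order at the transition state of channel 2, and C4-N8 has made 65% of its change in bond order. For the carbon-carbon bond that has to go, C5-C3 has made 39% of its change in bond order. Set against the new bond, at the transition state of channel 2, N8-C3 is further along than C5-C3; likewise C4-N8 is further along than C5-C3 at the transition state of channel 2. The charges in this ring are 0.17 e on C3 at the transition state of channel 2 and -0.45 e on N8. The two carbons of the allene in the making carry -0.36 e on C5 and 0.14 e on C4.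

Where do the saddle points sit between their two sides? By the computed bond orders, the transition state is central in both channels.

How do the product sides compare? Here the reaction energy in electronic energy at B3LYP-D3/TZVP in the gas phase (between the molecules of the two sides, each as the data set optimised it on its own) on channel 2, 37.9 kcal/mol, is higher than that on channel 1, 33.5 kcal/mol. At this level, the forecaster's guess that the products of channel 2 would be the gentler climb does not hold.

That leaves the verdict on the fork: channel 1 has the lower barrier of the two channels told here, and the barrier in electronic energy at B3LYP-D3/TZVP in the gas phase (above the reactant as the data set optimised it on its own) of channel 2 lies 12.5 kcal/mol above that of channel 1.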